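`NC[C:9](O[CH2:8][CH2:5][OH:7])=[O:15]>>NC[C:9]1([OH:15])O[CH2:8]1.[O:7]=[CH2:5]` is the first reaction, `[H]/N=[CH:2]\[C@@H:3](O)[C:1](=[O:10])[NH2:4]>>O[CH:3]=[C:1]=[O:10].[H]/N=[CH:2]\[NH2:4]` the second. Of the hydroxyethyl ester that throws off formaldehyde and the hydroxy amide that falls apart into a ketene and an amidine, which has the higher barrier in electronic energy, which in free energy, and how does the gap between them change on the way?

Notes on the first reaction, starting material to begin with. `NC[C:9](O[CH2:8][CH2:5][OH:7])=[O:15]` is the ester of glycine with ethylene glycol. Reading from the left: a primary amine, a methylene group, the ester carbon C9 with its carbonyl oxygen O15, the ester oxygen, then the two methylene carbons C8 and C5, and at the chain end the hydroxyl group made of O7 and H7. Bonds to hydrogen, counted off the drawing: two on the nitrogen, two on each of the three methylene carbons, one on O7, nine altogether. What changes: C8-C9 forms and O15-H7 forms; C8-C5 breaks and O7-H7 breaks. C5-O7 rises to a double bond, and C9-O15 drops to a single bond. At the transition state the reacting atoms C9, O15, H7, O7, C5 and C8 form a ring of six. H7 leaves the chain-end oxygen and lands on the carbonyl oxygen. C5 and O7 depart as formaldehyde, `[O:7]=[CH2:5]`. C8 is still held by the ester oxygen and now also holds C9. The result is an epoxide, a ring of three atoms made of two carbons and the former ester oxygen. In `NC[C:9]1([OH:15])O[CH2:8]1`, C9 carries the new hydroxyl group and keeps the aminomethyl arm. The ester carbonyl is gone at the end; an aldehyde carbonyl and an epoxide are there in its place.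

Notes on the second reaction. `[H]/N=[CH:2]\[C@@H:3](O)[C:1](=[O:10])[NH2:4]` is a primary amide with three carbons in a row. C1 is the amide carbon, with O10 double-bonded to it and the amino nitrogen N4 attached. C3, next along, carries a hydroxyl group and one hydrogen. C2 is an imine carbon, double-bonded to a nitrogen that bears one hydrogen. Bonds to hydrogen off the drawing: one on the imine nitrogen, one on C2, one on C3, one on the hydroxyl oxygen, two on N4, six altogether. What changes: N4-C2 forms; C3-C2 breaks and C1-N4 breaks. C3-C1 rises to a double bond. The amino group moves from C1 to C2 and takes both of its hydrogens along. Four of the five named atoms, C1, C3, C2 and N4, form a ring at the saddle point, and O10 stands outside it. The pieces left over are a hydroxyketene, `O[CH:3]=[C:1]=[O:10]`, and formamidine, `[H]/N=[CH:2]\[NH2:4]`. New at the end: two cumulated double bonds on C1, and a carbon flanked by two nitrogens at C2.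

Side by side, off the drawings. Both starting materials carry a carbonyl group, a hydroxyl group and a nitrogen with two hydrogens. The roles are swapped, though. In the first reaction the hydroxyl group takes part and the amine looks on; in the second reaction the amino group moves and the hydroxyl group looks on. Each cuts one carbon-carbon bond; the first reaction also makes one, the second makes a carbon-nitrogen bond. One product of the first reaction is a ring, and both products of the second are open chains. The rings at the two saddle points have six and four members. On the hydrogen and on the count of molecules, in the first reaction a hydrogen is among the atoms whose bonds form or break, in the second reaction none is; both start from one molecule and end as more than one.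

The level is ωB97M-V/def2-TZVP on geometries from B3LYP-D3(BJ)/def2-SVP in the gas phase throughout; each barrier is counted from the minimum at the reactant end of the path. Zero-point and thermal terms come from a frequency calculation at B3LYP-D3(BJ)/def2-SVP, at 298.15 K. From electronic energy to free energy, the first reaction's barrier in kcal/mol reads 76.5 (electronic energy), 71.7 (zero-point energy added), 71.2 (enthalpy), 72.9 (free energy, harmonic, 1 atm), 72.5 (free energy, low modes after Grimme, 1 M). For the second reaction, in kcal/mol: 81.5 in electronic energy, 79.3 with zero-point energy, 79.1 as an enthalpy, 79.6 as a free energy (harmonic, 1 atm), 79.4 as a free energy (low modes after Grimme, 1 M). A move of the standard state from 1 atm to 1 M changes neither free-energy barrier: one species goes in and one saddle point comes out in each reaction. What is left of the last step once the standard state is set aside, -0.4 in the first reaction and -0.2 kcal/mol in the second, is the low modes' treatment after Grimme.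

With H7 on the move in the ester and the amino group on the move in the amide, zero-point energy shifts the first reaction's barrier by -4.8 and the second reaction's by -2.2 kcal/mol; 2.6 kcal/mol lies between the two steps, and the lower one is the first reaction's. Back to the bonds to hydrogen counted off the two drawings: above 2,500 cm-1 the first reaction has nine modes in the reactant and eight at the saddle point, the second six and six; in both the first count equals the number of bonds to hydrogen atoms. For the ester's O7-H7, the bond that breaks, the calculation finds that the modes above 2,500 cm-1 move the first reaction's barrier by -5.0 and the second's by +0.6 kcal/mol: the first reaction's part is the lower by 5.6 kcal/mol; all other modes together move the first's by +0.2 and the second's by -2.8 kcal/mol. Ester against amide, the zero-point step is the lower where a hydrogen is among the atoms whose bonds form or break, as in 78 of 100 pairs of this kind. The modes above 2,500 cm-1 are the stretches of the bonds to hydrogen; in the first reaction the hydrogen whose bond breaks has no such stretch at the saddle point, and that stretch's zero-point energy comes off the barrier. Next, the ester among other transfers of a hydroxyl hydrogen to a second oxygen: the first reaction's zero-point step, -4.8 kcal/mol, lies below the first tenth of the 445 reactions from one molecule, where a hydrogen goes from oxygen to oxygen: median -3.3, first and last tenth -4.4 and -1.8 kcal/mol. Among shifts like the amide's, with C1, C3, C2 and N4 in a ring, the second reaction's zero-point step, -2.2 kcal/mol, lies between the first and the last tenth of the 2,894 reactions from one molecule with no hydrogen among the atoms whose bonds form or break, whose changing bonds close a ring of four: median -1.9, first and last tenth -3.3 and -0.8 kcal/mol. To the question asked at the top, hydroxyethyl ester and hydroxy amide: in electronic energy the second reaction's barrier is the higher by 5.0 kcal/mol, in free energy (low modes after Grimme, 1 M) by 6.9 kcal/mol: the gap has grown by 1.9 kcal/mol.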